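How high is the barrier for this addition, and how much does that number depend on the level of theory?

Let us begin with the drawing: `C[C:6](C)=[S+:3][O-:2].C[C:8]#[C:7]c1ccc(F)cc1>>C[C:6]1(C)[S:3][O:2][C:7](c2ccc(F)cc2)=[C:8]1C`. On the left, C6 carries two methyl groups and is double-bonded to S3, which bears the positive formal charge. S3 is joined to O2, which bears the negative formal charge. In the second molecule, C7 and C8 are joined by a triple bond; C7 carries the fluorophenyl ring and C8 carries a methyl group. Reading across to the right, two bonds form, C6-C8 and O2-C7. C6-S3 drops to a single bond, and C8-C7 stands as a double bond in the product. The product's ring holds C6, S3, O2, C7 and C8.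

The step drawn here, read from left to right, is a 1,3-dipolar cycloaddition of a sulfine (a thiocarbonyl oxide) to an alkyne.

At the saddle point the reacting atoms form a ring of five atoms. That saddle point and the minima on both sides were optimised at B3LYP-D3(BJ)/def2-SVP, and each other level here is a single point on those geometries.

Two questions are open. How high is the barrier at the geometry's own level? And what does each other level give for this saddle point and for the reaction energy?

Barriers are counted from the separated molecules; unless something else is named they are given in electronic energy, in the gas phase, at B3LYP-D3(BJ)/def2-SVP. For the saddle point, the calculation finds a 15.7 kcal/mol barrier in electronic energy above the separated molecules at B3LYP-D3(BJ)/def2-SVP in the gas phase. The step as a whole comes with a reaction energy of -54.5 kcal/mol in electronic energy between the separate, relaxed molecules of the two sides at B3LYP-D3(BJ)/def2-SVP in the gas phase.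

Start with the dispersion term. With that term taken away, the calculation has a 26.1 kcal/mol barrier in electronic energy above the separated molecules at B3LYP/def2-SVP//B3LYP-D3(BJ)/def2-SVP in the gas phase. Beside it stands a reaction energy of -44.4 kcal/mol in electronic energy between the separate, relaxed molecules of the two sides at B3LYP/def2-SVP//B3LYP-D3(BJ)/def2-SVP in the gas phase. At B3LYP-D3(BJ)/def2-SVP, in electronic energy, the D3(BJ) dispersion term lowers the barrier, counted from the separated molecules, by 10.4 kcal/mol.

Now the dispersion term returns and the basis set changes. This brings a 23.7 kcal/mol barrier in electronic energy above the separated molecules at B3LYP-D3(BJ)/def2-TZVP//B3LYP-D3(BJ)/def2-SVP in the gas phase. For the whole step, the counterpart is a reaction energy of -36.5 kcal/mol in electronic energy between the separate, relaxed molecules of the two sides at B3LYP-D3(BJ)/def2-TZVP//B3LYP-D3(BJ)/def2-SVP in the gas phase. Set against B3LYP-D3(BJ)/def2-SVP, B3LYP-D3(BJ)/def2-TZVP//B3LYP-D3(BJ)/def2-SVP raises the barrier, counted from the separated molecules, by 8.1 kcal/mol, both in electronic energy in the gas phase.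

Next we change the functional and return to the original basis set. Here the computed result is a 15.8 kcal/mol barrier in electronic energy above the separated molecules at PBE0-D3(BJ)/def2-SVP//B3LYP-D3(BJ)/def2-SVP in the gas phase. The step as a whole then comes with a reaction energy of -61.2 kcal/mol in electronic energy between the separate, relaxed molecules of the two sides at PBE0-D3(BJ)/def2-SVP//B3LYP-D3(BJ)/def2-SVP in the gas phase. Set against B3LYP-D3(BJ)/def2-SVP, PBE0-D3(BJ)/def2-SVP//B3LYP-D3(BJ)/def2-SVP moves the barrier, counted from the separated molecules, by 0.1 kcal/mol, which counts as about the same, both in electronic energy in the gas phase.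

Two levels remain, each pairing another functional with the basis set we met a moment ago. One of them brings a 29.3 kcal/mol barrier in electronic energy above the separated molecules at ωB97X-D/def2-TZVP//B3LYP-D3(BJ)/def2-SVP in the gas phase. Its partner for the whole step is a reaction energy of -41.6 kcal/mol in electronic energy between the separate, relaxed molecules of the two sides at ωB97X-D/def2-TZVP//B3LYP-D3(BJ)/def2-SVP in the gas phase. Set against B3LYP-D3(BJ)/def2-SVP, ωB97X-D/def2-TZVP//B3LYP-D3(BJ)/def2-SVP raises the barrier, counted from the separated molecules, by 13.6 kcal/mol, both in electronic energy in the gas phase.

The remaining level brings a 26.0 kcal/mol barrier in electronic energy above the separated molecules at ωB97M-V/def2-TZVP//B3LYP-D3(BJ)/def2-SVP in the gas phase. For the whole step, it has a reaction energy of -45.0 kcal/mol in electronic energy between the separate, relaxed molecules of the two sides at ωB97M-V/def2-TZVP//B3LYP-D3(BJ)/def2-SVP in the gas phase. Set against B3LYP-D3(BJ)/def2-SVP, ωB97M-V/def2-TZVP//B3LYP-D3(BJ)/def2-SVP raises the barrier, counted from the separated molecules, by 10.3 kcal/mol, both in electronic energy in the gas phase.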